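In `C[C:9](=[S:1])[O:4][c:3]1ccc(-c2ccccn2)cc1>>C[C:9]([S:1][c:3]1ccc(-c2ccccn2)cc1)=[O:4]`, you have one bond to make, C3-S1, and one bond to break, C3-O4. The step drawn here, read from left to right, is a 1,3 shift of an aryl group from oxygen to sulfur in O-aryl thiono compounds.

What stands on the left? It is a thiono ester of acetic acid. C9 carries a methyl group, a double bond to S1 and a single bond to O4, and O4 links C9 to C3. What kind of atom is C3? It is a carbon of a six-membered benzene ring, it carries no hydrogen, and its two ring neighbours are carbons. What else is on that ring? At the para position to C3 sits a second six-membered ring, a pyridine, joined through the carbon next to its nitrogen. Does either molecule carry a formal charge? Neither does.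

What stands on the right? It is a thioester of acetic acid, with S1 as the link between C9 and C3. O4 is a carbonyl oxygen, bonded to C9 and to no other atom. What has to happen at C9, then? O4-C9 rises to a double bond, and C9-S1 drops to a single bond. You can now name the atom on the ring that each of the two heteroatoms is bonded to: on the left, O4 has C3 as its neighbour, and on the right, S1 does.

One set of geometries, optimised at B3LYP-D3(BJ)/def2-SVP, serves both levels; the comparison is of electronic energies in the gas phase; a reaction energy is the difference between the reactant and the product, each at its lowest located minimum. This step's reaction energy reads -11.0 kcal/mol at B3LYP-D3(BJ)/def2-SVP and -12.0 kcal/mol at ωB97M-V/def2-TZVP; the shift is -1.0 kcal/mol. For this class (253 counted steps), shifts run from -1.9 kcal/mol to -1.0 kcal/mol in eight cases of ten, with a median of -1.4 kcal/mol; among those counted, this step lies at the upper end of that span. For a further step in this class, its reaction energy at B3LYP-D3(BJ)/def2-SVP less 1.4 kcal/mol stands for the one at ωB97M-V/def2-TZVP, give or take 0.5 kcal/mol, as far as that span reaches from the median; it is the shift's spread that the margin measures: how near either level comes to the true value is another matter. On this step: -11.0 kcal/mol less 1.4 kcal/mol gives -12.4 kcal/mol, where ωB97M-V/def2-TZVP gives -12.0 kcal/mol, 0.4 kcal/mol away, inside the margin; if the 1.4 kcal/mol is left out, the gap comes to 1.0 kcal/mol.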